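Look at the two drawings with nothing else to hand. The forecaster thought at once of a cycloaddition in which the three-atom unit adds across the ring double bond. Here is the whole change with its labels: `Cl[C:7]#[N+:8][O-:5].COC(=O)[C:1]1=[CH:6]CCC1=O>>COC(=O)[C@@:1]12C(=O)CC[C@@H:6]1[C:7](Cl)=[N:8][O:5]2`. You can read the bookkeeping off the drawing. C7-C6 forms and O5-C1 forms, and a new five-membered ring results, fused to the cyclopentanone ring. C1 carries the methyl ester and is joined to the ketone carbon, while C6 carries a hydrogen. To fix the names, partner A is `[O-:5][N+:8]#[C:7]Cl`, which bears O5, C7 and N8, and partner B is `COC(=O)[C:1]1=[CH:6]CCC1=O`, which bears C1 and C6.

How did the reasoning go from there? The forecaster reasoned that the ester and the ketone should make the double bond electron poor, with the positive character expected at C6. It mistook C7 for the nucleophilic end of the three-atom unit, which in a nitrile oxide is the oxygen, and on that premise the carbon-carbon contact was expected to be the shorter of the two at the saddle point. The forecaster argued that O5 would have to reach a carbon that ends up with four substituents, so the carbon-oxygen contact should stay the longer one. On the barrier, the forecaster judged that chlorine would weaken the nucleophile somewhat, but that the two carbonyl groups should outweigh this and keep the climb within easy reach for such an addition. And where on the path would the saddle point lie? The forecaster pictured both new bonds still long and the pi systems largely intact, so it expected an early transition state.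

Now to the calculation, and geometry comes before energy. What does the carbon-carbon contact look like? The optimised saddle point, whose reacting atoms form a ring of five, has C7-C6 measuring 2.17 Å at the transition state, against C7-C6 measuring 1.50 Å at the product end of the path. On that distance, the blind forecast of 2.15 Å for C7-C6 at the transition state was 0.02 Å too short, which counts as a hit. Turn next to the oxygen end. There you find O5-C1 measuring 2.48 Å, and the same pair of atoms ends with O5-C1 measuring 1.45 Å at the product end of the path. The blind forecast of 2.45 Å for O5-C1 at the transition state was 0.03 Å too short, which counts as a hit.

Lengths alone do not tell you how much bonding is there, so you need a measure, and a word on definitions: by bond order is meant the Wiberg bond order in the IAO basis, by charge the IAO charge, at B3LYP-D3(BJ)/def2-SVP. With that settled, the bond order of C7-C6 at the transition state, 0.29, is larger than that of O5-C1, 0.14. The old pi bonds can be asked the same thing: the calculation shows a bond order of 1.52 for C6-C1 at the transition state and a bond order of 2.04 for C7-N8. How far along is the whole event? Expressed as progress, the two forming bonds have made 22% of their change in bond order on average. As to the place of the saddle point on the path, the blind forecast that the transition state would be early holds: this is an early transition state.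

Only now do the energies come in, and you need the convention: unless something else is named, an energy here is an electronic energy at ωB97M-V/def2-TZVP on geometries from B3LYP-D3(BJ)/def2-SVP in the gas phase, and a barrier is counted from the separated molecules. What does it cost each molecule to take up its shape at the saddle point? Splitting the climb into parts, the 12.1 kcal/mol of electronic energy to distort partner A, the 4.2 kcal/mol of electronic energy to distort partner B and the electronic interaction energy of -14.4 kcal/mol between them add up to the barrier of 1.9 kcal/mol in electronic energy above the separated molecules at B3LYP-D3(BJ)/def2-SVP in the gas phase. The product side is settled by a reaction energy of -53.6 kcal/mol in electronic energy between the separate, relaxed molecules of the two sides at ωB97M-V/def2-TZVP//B3LYP-D3(BJ)/def2-SVP in the gas phase. And how high is the climb itself? The computed answer is a barrier in electronic energy above the separated molecules at ωB97M-V/def2-TZVP//B3LYP-D3(BJ)/def2-SVP in the gas phase that comes to 7.8 kcal/mol. Set against this figure, the blind forecast of 12.0 kcal/mol for the barrier in electronic energy above the separated molecules at ωB97M-V/def2-TZVP//B3LYP-D3(BJ)/def2-SVP in the gas phase was 4.2 kcal/mol too high.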